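Student: What does somebody who sees only the drawn structures make of this fragmentation, and how high does the barrier come out?

Tutor: The forecaster thought at once of a ring of six reacting atoms in which a hydroxyl hydrogen changes hands while a carbon-carbon bond gives up. Let me put the structures beside that thought. The reactant is `C[C:8](C)=[N:6][CH2:1][CH:5](N)[OH:3]`, and the products are `N[CH:5]=[O:3]` and `C[CH:8](C)[N:6]=[CH2:1]`. Read off the drawings: C8-H3 forms, O3-H3 breaks and C5-C1 breaks. Around them, C5-O3 rises to a double bond, C1-N6 rises to a double bond, and C8-N6 drops to a single bond. At the transition state the reacting atoms O3, H3, C8, N6, C1 and C5 form a ring of six atoms.

Now the reasoning toward a barrier. The forecaster reasoned that the step is akin to the fragmentation of a homoallylic alcohol, and it thought that such a relative gives a sensible height to begin from. It expected two things to pull the barrier down. The amino group on C5 should feed electron density into the growing carbonyl, and the forecaster thought that an amide product would leave the two sides close in energy. The same amino group was expected to steady positive charge building on C5. One thing should push the barrier up, in the forecaster's view: the hydrogen would be handed to the carbon of the imine, which the forecaster judged a poor acceptor for a proton. The forecaster argued that the loosening of C5-C1 would give the fragment of C1, N6 and C8 some anionic character, and that this would make C8 willing to take H3. The two methyl groups on C8 were expected to cost something. Weighing these, the forecaster concluded that the barrier should lie below that of the homoallylic relative.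

For the geometry, the forecaster assumed that the hydrogen would sit roughly between its two partners, with O3-H3 stretched and C8-H3 somewhat the longer of the two. With the two sides expected to be close in energy, the forecaster judged that the transition state would be central.

The energies are electronic energies at B3LYP-D3/TZVP in the gas phase, each side as the set optimised it, each molecule on its own: the energies and the saddle point come from the RGD1 data set, which assigned the saddle point to this reaction with a trained classifier and reports no path followed from it at a DFT level. Ours are the bond orders (Wiberg, IAO basis) and the IAO charges, at B3LYP-D3(BJ)/def2-SVP on the set's geometries.

Take the hydrogen's new partner to begin with. The optimised saddle point has C8-H3 at 1.47 Å at the transition state, and the forecast of 1.37 Å for C8-H3 was 0.10 Å too short, which counts as a hit. On the oxygen side the same structure shows O3-H3 at 1.16 Å; here the forecast of 1.25 Å for O3-H3 was 0.09 Å too long, which counts as a hit. The carbon-carbon bond of the ring appears with C5-C1 at 2.24 Å.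

Lengths are one view, bond orders another. On how far each bond has come: C8-H3 stands at 34% of its change in bond order, and O3-H3 stands at 39% of its change in bond order. For the third bond, C5-C1 stands at 63% of its change in bond order. On average the three forming and breaking bonds stand at 45% of their change in bond order. As to the look of the saddle point: the blind forecast that the transition state would be central holds: the transition state is central.

That leaves the energies. The two sides are separated by a reaction energy of 1.2 kcal/mol. The back reaction faces a 43.3 kcal/mol reverse barrier above the separate products. In the forward direction the calculation finds a barrier of 44.6 kcal/mol above the reactant, and the blind forecast of 36.0 kcal/mol for the barrier was 8.6 kcal/mol too low.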